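Student: Which bonds have to change in `[N-:1]=[N+:2]=[O:5].Clc1cccc(C[C:9]#[CH:3])c1>>Clc1cccc(C[c:9]2[n:1][n:2][o:5][cH:3]2)c1`, and what barrier does the step have?

Tutor: Two bonds have to be made, O5-C3 and N1-C9. As drawn, from left to right, this step is a 1,3-dipolar cycloaddition of nitrous oxide to an alkyne. Take the partners in turn. Nitrous oxide, `[N-:1]=[N+:2]=[O:5]`, is a chain of three atoms: N1 carries the negative formal charge, the central N2 carries the positive one, and O5 stands at the other end. The alkyne `Clc1cccc(C[C:9]#[CH:3])c1` is terminal: C3 bears a hydrogen, and C9 bears a methylene group that leads to a benzene ring with a chlorine meta to it. In the product `Clc1cccc(C[c:9]2[n:1][n:2][o:5][cH:3]2)c1`, O5-N2 drops to a single bond, and C3-C9, drawn triple in the alkyne, is now a ring bond. No bond breaks outright. What is new is a five-membered ring of C9, N1, N2, O5 and C3, free of formal charges; C3 now bears O5 beside its hydrogen, and C9 bears N1 beside the methylene group. Barriers from the separated molecules, in electronic energy, in the gas phase, on geometries optimised at B3LYP-D3(BJ)/def2-SVP. This step's barrier is 32.3 kcal/mol at M06-2X/def2-TZVP and 28.9 kcal/mol at ωB97M-V/def2-TZVP: it moves by -3.4 kcal/mol. In its class the 119 steps computed alike have a median move of -3.2 kcal/mol; eight of ten of those steps lie between -3.5 kcal/mol and -3.0 kcal/mol: this step lies inside that span. For a next step computed alike, put the ωB97M-V/def2-TZVP barrier at the M06-2X/def2-TZVP barrier plus the class's median, allowance 0.3 kcal/mol: eight of ten or more of the counted steps lay inside. If nothing is added, this step's barrier at M06-2X/def2-TZVP is 3.4 kcal/mol off the one at ωB97M-V/def2-TZVP; the sum comes to 29.1 kcal/mol with the median, 0.2 kcal/mol away: within the allowance. This step is one of the 119 steps counted.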